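In the azide `C=CC[N:8]=[N+:7]=[N-:3]` an allyl group sits on N8, the end of the chain N8, N7, N3 that carries a substituent; the carbon-carbon double bond of that group lies one methylene carbon away from N8. N7 carries the formal positive charge, and N3, the terminal nitrogen, carries the formal negative charge and bears no substituent. The second molecule, `c1coc(C[C:5]#[CH:4])n1`, is a terminal alkyne: C4 carries a hydrogen, and C5 carries a methylene group that links the triple bond to an oxazole ring. The oxazole ring is attached to that methylene group through the ring carbon that lies between its oxygen and its nitrogen. The azide adds across the triple bond: N8-C4 forms at the hydrogen-bearing end of the alkyne, and N3-C5 forms at the substituted end. No bond breaks as drawn. The product `C=CC[n:8]1[n:7][n:3][c:5](Cc2ncco2)[cH:4]1` holds a new five-membered ring, a triazole. N8, N7, N3, C5 and C4 make up that ring, with the formal charges of the azide gone; N8 now bears the allyl group, C5 the methylene-linked oxazole and C4 its hydrogen.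

Of this reaction's class 37 reactions are computed by us and summarised on a card (the numbers of one class's reactions, counted together); each is, as drawn, a 1,3-dipolar cycloaddition of an azide to an alkyne; without exception they pair an azide with a terminal alkyne; where a reaction has more than one path, the card counts the one that bonds the substituted carbon of the alkyne to the terminal nitrogen of the azide. The card's reactions differ from one another in the group on the azide's nitrogen and the group on the methylene carbon beside a terminal triple bond; in all else that is drawn they are alike. The level is ωB97M-V/def2-TZVP//B3LYP-D3(BJ)/def2-SVP in the gas phase, the energies are electronic, and a barrier counts from the separated molecules. The card's barriers have a median of 19.4 kcal/mol; eight of ten lie between 17.6 kcal/mol and 20.5 kcal/mol. The card's test on itself: each member is left out in turn and given the median of the others; the mean absolute error is 0.8 kcal/mol, and 89% of the estimates lie within two kcal/mol. The card's estimate for this reaction, made without it, comes to 19.4 kcal/mol. 18.7 kcal/mol is the barrier from this reaction's own calculation. Of the card's barriers eight in ten fill a range, and this one lies inside it. The estimate missed by 0.7 kcal/mol, too high; that is about as large as the card's mean error of 0.8 kcal/mol. At the saddle point, eight of ten of the card's reactions show N8-C4 at 2.15 Å to 2.21 Å; estimate 2.18 Å, calculation 2.16 Å; eight of ten of the card's reactions show N3-C5 at 2.17 Å to 2.24 Å; estimate 2.20 Å, calculation 2.20 Å. In the calculation N3-C5 is the longer of the two forming bonds; the estimate has them equally long to within 0.03 Å.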